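`COC/[CH:2]=[CH:9]/[CH2:1][Si:5](F)(F)F`

What do people mean by "the barrier" of this step, when one saddle point can be quoted as several numbers?

Start with the bonds that have to change, Si5-C2 and Si5-C1, in the reaction as drawn: `COC/[CH:2]=[CH:9]/[CH2:1][Si:5](F)(F)F>>COC[C@@H:2]([CH:9]=[CH2:1])[Si:5](F)(F)F`. Si5-C2 forms and Si5-C1 breaks, while C1-C9 rises to a double bond and C9-C2 drops to a single bond. The silicon with its three fluorines moves from one end of the three-carbon chain to the other, onto the carbon that carries the methoxymethyl group. As drawn, from left to right, this step is a 1,3-silyl shift of an allylsilane.

Three questions stand open. How high is the saddle point above the reactant? How does that height depend on the kind of energy we quote? And what happens to it when the method or the surrounding medium changes?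

Before any number, we fix the convention: the level is ωB97M-V/def2-TZVP//B3LYP-D3(BJ)/def2-SVP in the gas phase, the energies are given in electronic energy and a barrier is counted from the reactant at its lowest located minimum, unless something else is named. On that footing the calculation gives a 45.5 kcal/mol barrier in electronic energy above the reactant at its lowest located minimum at ωB97M-V/def2-TZVP//B3LYP-D3(BJ)/def2-SVP in the gas phase.

Now walk through the kinds of energy, beginning from that bare value. Including zero-point energy, we arrive at a 44.8 kcal/mol barrier in electronic energy with zero-point energy above the reactant at its lowest located minimum at ωB97M-V/def2-TZVP//B3LYP-D3(BJ)/def2-SVP in the gas phase. Enthalpy brings a 44.3 kcal/mol barrier in enthalpy above the reactant at its lowest located minimum at ωB97M-V/def2-TZVP//B3LYP-D3(BJ)/def2-SVP in the gas phase. The free energy of activation is the difference in Gibbs free energy between the saddle point and the reactant, the quantity a rate depends on. Its plain harmonic form comes to a 46.0 kcal/mol barrier in free energy (harmonic, 1 atm) above the reactant at its lowest located minimum at ωB97M-V/def2-TZVP//B3LYP-D3(BJ)/def2-SVP in the gas phase. A separate treatment of the low modes leads to a 45.6 kcal/mol barrier in free energy (low modes after Grimme, 1 atm) above the reactant at its lowest located minimum at ωB97M-V/def2-TZVP//B3LYP-D3(BJ)/def2-SVP in the gas phase. The standard state is the remaining choice, and it comes with a 46.0 kcal/mol barrier in free energy (harmonic, 1 M) above the reactant at its lowest located minimum at ωB97M-V/def2-TZVP//B3LYP-D3(BJ)/def2-SVP in the gas phase and a 45.6 kcal/mol barrier in free energy (low modes after Grimme, 1 M) above the reactant at its lowest located minimum at ωB97M-V/def2-TZVP//B3LYP-D3(BJ)/def2-SVP in the gas phase.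

The same walk can be made at the level of the geometries. Going from electronic energy to electronic energy with zero-point energy at B3LYP-D3(BJ)/def2-SVP in the gas phase moves the barrier, counted from the reactant at its lowest located minimum, by 0.7 kcal/mol: the two values count as about the same. Going from electronic energy to enthalpy at B3LYP-D3(BJ)/def2-SVP in the gas phase lowers the barrier, counted from the reactant at its lowest located minimum, by 1.2 kcal/mol. Going from electronic energy to free energy (harmonic, 1 atm) at B3LYP-D3(BJ)/def2-SVP in the gas phase moves the barrier, counted from the reactant at its lowest located minimum, by 0.5 kcal/mol: the two values count as about the same.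

Next, keep the geometries and change only the method. The barrier in electronic energy above the reactant at its lowest located minimum in the gas phase, always with the saddle point and the minima on both sides as optimised at B3LYP-D3(BJ)/def2-SVP, comes to 44.8 kcal/mol at B3LYP-D3(BJ)/def2-SVP, 48.6 kcal/mol at B3LYP-D3(BJ)/def2-TZVP, 43.7 kcal/mol at M06-2X/6-311+G(d,p) and 45.5 kcal/mol at ωB97M-V/def2-TZVP. Two of those methods can be set directly beside the level of the geometries. With B3LYP-D3(BJ)/def2-SVP as the reference, B3LYP-D3(BJ)/def2-TZVP//B3LYP-D3(BJ)/def2-SVP gives a barrier, counted from the reactant at its lowest located minimum, that is 3.8 kcal/mol higher, in electronic energy in the gas phase. With B3LYP-D3(BJ)/def2-SVP as the reference, M06-2X/6-311+G(d,p)//B3LYP-D3(BJ)/def2-SVP gives a barrier, counted from the reactant at its lowest located minimum, that is 1.1 kcal/mol lower, in electronic energy in the gas phase.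

Then comes the medium: what does a continuum around the molecule do to the barrier? Take one solvent with two models. Going from the gas phase to a conductor-like polarizable continuum model of acetonitrile at B3LYP-D3(BJ)/def2-SVP, in electronic energy, moves the barrier, counted from the reactant at its lowest located minimum, by 0.4 kcal/mol: the two values count as about the same, and going from the gas phase to the SMD (solvation model based on density) continuum model of acetonitrile at B3LYP-D3(BJ)/def2-SVP, in electronic energy, moves the barrier, counted from the reactant at its lowest located minimum, by 0.8 kcal/mol: the two values count as about the same. The second solvent comes next, again with two models. Going from the gas phase to a conductor-like polarizable continuum model of toluene at B3LYP-D3(BJ)/def2-SVP, in electronic energy, moves the barrier, counted from the reactant at its lowest located minimum, by 0.2 kcal/mol: the two values count as about the same, and going from the gas phase to the SMD (solvation model based on density) continuum model of toluene at B3LYP-D3(BJ)/def2-SVP, in electronic energy, moves the barrier, counted from the reactant at its lowest located minimum, by 0.2 kcal/mol: the two values count as about the same.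

Where does the step lead? The path has a reaction energy that comes to 0.0 kcal/mol in electronic energy between the minima at the two ends of the path at B3LYP-D3(BJ)/def2-SVP in the gas phase. The step has a reaction energy that comes to 1.2 kcal/mol in electronic energy between the minima at the two ends of the path at ωB97M-V/def2-TZVP//B3LYP-D3(BJ)/def2-SVP in the gas phase.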